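Question: what barrier does the calculation give for the step that joins `C[c:8]1[n:10][n:11][cH:1][n:5][n:7]1` to `O=[N+]([O-])/[CH:4]=[CH:6]/C(F)(F)F`, and how far does that number differ from level to level?

The six-membered ring of the first molecule holds four nitrogen atoms and two carbon atoms; C8 carries a methyl group and C1 a hydrogen. In the second molecule, the alkene carbon C4 carries a nitro group and the alkene carbon C6 a trifluoromethyl group. The product `C[C@:8]12[N:10]=[N:11][C@H:1]([N:5]=[N:7]1)[C@H:4]([N+](=O)[O-])[C@H:6]2C(F)(F)F` shows which bonds change. Two bonds form, C8-C6 and C1-C4, so the ring carbon with the methyl group ends up joined to the carbon with the trifluoromethyl group, and the ring carbon with the hydrogen to the carbon with the nitro group. C6-C4 drops to a single bond, and N7-N5 and N10-N11 each rise to a double bond.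

The saddle point and the minima on both sides were optimised at B3LYP-D3(BJ)/def2-SVP, and every other level here is a single point on those geometries. How high is the saddle point, what is the reaction energy, and what does each further level give for the two? Energies are given in electronic energy at B3LYP-D3(BJ)/def2-SVP in the gas phase, unless something else is named, and a barrier is counted from the separated molecules. For the saddle point, the calculation finds a barrier in electronic energy above the separated molecules at B3LYP-D3(BJ)/def2-SVP in the gas phase that comes to 14.0 kcal/mol. The step as a whole comes with a -22.0 kcal/mol reaction energy in electronic energy between the separate, relaxed molecules of the two sides at B3LYP-D3(BJ)/def2-SVP in the gas phase.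

The first change concerns the basis set alone. Single points on those geometries give a barrier in electronic energy above the separated molecules at B3LYP-D3(BJ)/def2-TZVP//B3LYP-D3(BJ)/def2-SVP in the gas phase that comes to 20.2 kcal/mol. For the two sides of the step, they have a -14.3 kcal/mol reaction energy in electronic energy between the separate, relaxed molecules of the two sides at B3LYP-D3(BJ)/def2-TZVP//B3LYP-D3(BJ)/def2-SVP in the gas phase. In electronic energy in the gas phase, the change from B3LYP-D3(BJ)/def2-SVP to B3LYP-D3(BJ)/def2-TZVP//B3LYP-D3(BJ)/def2-SVP raises the barrier, counted from the separated molecules, by 6.3 kcal/mol.

What happens on a change of functional, with the basis set kept? Single points on the same geometries yield a barrier in electronic energy above the separated molecules at PBE0-D3(BJ)/def2-SVP//B3LYP-D3(BJ)/def2-SVP in the gas phase that comes to 10.8 kcal/mol. Beside it stands a -31.1 kcal/mol reaction energy in electronic energy between the separate, relaxed molecules of the two sides at PBE0-D3(BJ)/def2-SVP//B3LYP-D3(BJ)/def2-SVP in the gas phase. In electronic energy in the gas phase, the change from B3LYP-D3(BJ)/def2-SVP to PBE0-D3(BJ)/def2-SVP//B3LYP-D3(BJ)/def2-SVP lowers the barrier, counted from the separated molecules, by 3.2 kcal/mol.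

Two levels remain, and each has a functional and a basis set of its own. On those geometries, the first of them gives a barrier in electronic energy above the separated molecules at M06-2X/6-31G(d)//B3LYP-D3(BJ)/def2-SVP in the gas phase that comes to 13.5 kcal/mol. Its value for the step as a whole is a -28.1 kcal/mol reaction energy in electronic energy between the separate, relaxed molecules of the two sides at M06-2X/6-31G(d)//B3LYP-D3(BJ)/def2-SVP in the gas phase. In electronic energy in the gas phase, the change from B3LYP-D3(BJ)/def2-SVP to M06-2X/6-31G(d)//B3LYP-D3(BJ)/def2-SVP moves the barrier, counted from the separated molecules, by 0.4 kcal/mol, which counts as about the same.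

On the same geometries, the remaining level gives a barrier in electronic energy above the separated molecules at ωB97X-D/def2-TZVP//B3LYP-D3(BJ)/def2-SVP in the gas phase that comes to 23.2 kcal/mol. With it comes a -20.1 kcal/mol reaction energy in electronic energy between the separate, relaxed molecules of the two sides at ωB97X-D/def2-TZVP//B3LYP-D3(BJ)/def2-SVP in the gas phase. In electronic energy in the gas phase, the change from B3LYP-D3(BJ)/def2-SVP to ωB97X-D/def2-TZVP//B3LYP-D3(BJ)/def2-SVP raises the barrier, counted from the separated molecules, by 9.2 kcal/mol. Outside that comparison, ωB97M-V/def2-TZVP, which benchmarks usually find more accurate, gives this step a barrier of 19.2 kcal/mol and a reaction energy of -24.6 kcal/mol on the same geometries.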